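`Br[c:8]1[cH:5][cH:3]o[cH:7]1.C/[CH:4]=[CH:6]/C=[O+]\[B-](F)(F)F`

Let us draw the ring in which the bonds change: at the saddle point the reacting atoms C3, C5, C8, C7, C4 and C6 form a ring of six. Four of them come from the bromofuran `Br[c:8]1[cH:5][cH:3]o[cH:7]1`, where C3 and C7 are the two carbons next to the ring oxygen and C8 carries the bromine. The other two, C4 and C6, are the carbon-carbon double bond of `C/[CH:4]=[CH:6]/C=[O+]\[B-](F)(F)F`; C4 bears the methyl group, and C6 bears the aldehyde carbon whose oxygen holds the boron trifluoride unit.

We read the changes off the drawing. C3-C6 forms and C7-C4 forms, two new bonds. C6-C4 drops to a single bond. In the product `C[C@@H:4]1[C@H:7]2O[C@H:3]([CH:5]=[C:8]2Br)[C@H:6]1/C=[O+]\[B-](F)(F)F` the double bond that remains is C5-C8, with the bromine still on C8 and the oxygen bridging C3 and C7. The shape of the transition state is exo, with the enal part s-trans and the boron syn.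

The saddle point and the minima on both sides are optimised at B3LYP-D3(BJ)/def2-SVP; each of the other levels is a single point on those structures. That leaves us with questions for the board. How high is the barrier at the geometry's own level? What does each of the other levels say of the same saddle point? By how much does each differ from the starting value, and in which direction?

We write our convention at the top of the board: what follows is electronic energy at B3LYP-D3(BJ)/def2-SVP in the gas phase wherever nothing else is named, with each barrier counted from the separated molecules.

For the barriers, keeping the structures of the saddle point and of the minima on both sides as B3LYP-D3(BJ)/def2-SVP gave them, the barrier in electronic energy above the separated molecules in the gas phase is 3.5 kcal/mol at B3LYP-D3(BJ)/def2-SVP, 5.4 kcal/mol at M06-2X/6-31G(d), 4.8 kcal/mol at PBE0-D3(BJ)/def2-TZVP, 9.7 kcal/mol at ωB97M-V/def2-TZVP and 6.7 kcal/mol at ωB97X-D/def2-SVP.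

Now the reaction energies, level by level. The geometry's own level has a reaction energy in electronic energy between the separate, relaxed molecules of the two sides at B3LYP-D3(BJ)/def2-SVP in the gas phase that comes to -8.2 kcal/mol. Next on the board comes a reaction energy in electronic energy between the separate, relaxed molecules of the two sides at M06-2X/6-31G(d)//B3LYP-D3(BJ)/def2-SVP in the gas phase that comes to -14.7 kcal/mol. Below it we write a reaction energy in electronic energy between the separate, relaxed molecules of the two sides at PBE0-D3(BJ)/def2-TZVP//B3LYP-D3(BJ)/def2-SVP in the gas phase that comes to -12.5 kcal/mol. Then there is a reaction energy in electronic energy between the separate, relaxed molecules of the two sides at ωB97M-V/def2-TZVP//B3LYP-D3(BJ)/def2-SVP in the gas phase that comes to -12.1 kcal/mol. The column closes with a reaction energy in electronic energy between the separate, relaxed molecules of the two sides at ωB97X-D/def2-SVP//B3LYP-D3(BJ)/def2-SVP in the gas phase that comes to -14.3 kcal/mol.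

What remains are the shifts of the barrier, in the same order of levels. Set against B3LYP-D3(BJ)/def2-SVP, M06-2X/6-31G(d)//B3LYP-D3(BJ)/def2-SVP raises the barrier, counted from the separated molecules, by 1.9 kcal/mol, both in electronic energy in the gas phase. Set against B3LYP-D3(BJ)/def2-SVP, PBE0-D3(BJ)/def2-TZVP//B3LYP-D3(BJ)/def2-SVP raises the barrier, counted from the separated molecules, by 1.3 kcal/mol, both in electronic energy in the gas phase. Set against B3LYP-D3(BJ)/def2-SVP, ωB97M-V/def2-TZVP//B3LYP-D3(BJ)/def2-SVP raises the barrier, counted from the separated molecules, by 6.1 kcal/mol, both in electronic energy in the gas phase. Set against B3LYP-D3(BJ)/def2-SVP, ωB97X-D/def2-SVP//B3LYP-D3(BJ)/def2-SVP raises the barrier, counted from the separated molecules, by 3.2 kcal/mol, both in electronic energy in the gas phase.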